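Student: How high is the barrier when `O=C(O)OC(=O)OO` throws out carbon dioxide through a ring of four atoms, and what does the saddle point look like?

Start with what a forecaster could see before any number existed, and what it could not. It had the drawn structures, the list of bonds that change, the level of theory and the medium. It had no energy, no length and no bond order. The labelled reaction is `O=[C:7](O)[O:1][C:8](=O)[O:6]O>>O=[C:8]=[O:1].O=[C:7](O)[O:6]O`. Reading it off the drawing: C7 is bonded to the bridging oxygen O1, O1 is bonded to C8, and C8 carries the peroxide oxygen O6. In the step, C7-O6 forms, C7-O1 breaks and C8-O6 breaks. C8 and O1 leave in `O=[C:8]=[O:1]`, and C7 ends up in `O=[C:7](O)[O:6]O`. The reacting atoms C7, O1, C8 and O6 make up a ring of four atoms.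

The forecaster reasoned that such a small ring would give poor orbital overlap for the migrating carbon. It thought that a shift of this kind across two oxygens should be intrinsically costly. The forecaster judged O6 to be a weak nucleophile because of the oxygen attached to it, and it reasoned that the neighbouring hydroxyl groups would do little against the cost. No proton transfer belongs to the step, and the forecaster argued that this route to an easier passage would therefore be closed. As to the look of the saddle point, the forecaster reasoned that a step releasing carbon dioxide should not have a late one. It thought that all the ring bonds would be partly made and partly broken there, so it expected a central position. It expected both breaking bonds to be clearly stretched.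

Now to the calculation, geometry before energy. For the bridging bond, the optimised path begins with a C7-O1 distance of 1.38 Å at the reactant end of the path and reaches a C7-O1 distance of 1.75 Å at the transition state. On this bond, the forecast of 1.90 Å for C7-O1 was 0.15 Å too long, which counts as a hit. The peroxide-side bond starts from a C8-O6 distance of 1.34 Å at the reactant end of the path and the saddle point has a C8-O6 distance of 1.66 Å at the transition state. The forecast of 1.80 Å for C8-O6 was 0.14 Å too long, which counts as a hit. The new bond shows a C7-O6 distance of 1.67 Å.

How far have the bonds come? A word on definitions: the charges are IAO charges and the bond orders are of Wiberg's kind, in the IAO basis, at B3LYP-D3(BJ)/def2-SVP. By that count, C7-O6 stands at 50% of its change in bond order at the transition state, and C7-O1 stands at 54% of its change in bond order. Likewise C8-O6 stands at 52% of its change in bond order, and the three forming and breaking bonds have made 52% of their change in bond order on average. Regarding where the saddle point lies, the blind forecast that the transition state would be central holds: the saddle point is central.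

That leaves the energy. The convention is this: unless something else is named, an energy here is an electronic energy at ωB97M-V/def2-TZVP on geometries from B3LYP-D3(BJ)/def2-SVP in the gas phase, and a barrier is counted from the minimum at the reactant end of the path. The whole step comes with a reaction energy of -17.0 kcal/mol in electronic energy between the minima at the two ends of the path at ωB97M-V/def2-TZVP//B3LYP-D3(BJ)/def2-SVP in the gas phase. For the climb itself the computed result is a barrier of 41.2 kcal/mol in electronic energy above the minimum at the reactant end of the path at ωB97M-V/def2-TZVP//B3LYP-D3(BJ)/def2-SVP in the gas phase. Against that number, the blind forecast of 42.0 kcal/mol for the barrier in electronic energy above the minimum at the reactant end of the path at ωB97M-V/def2-TZVP//B3LYP-D3(BJ)/def2-SVP in the gas phase was 0.8 kcal/mol too high, which counts as a hit.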